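`C[C:2](C)(/[CH:1]=[CH:5]/c1ccoc1)[O:4][C:6]#[N:7]`

What sits where in the drawing: C2 carries two methyl groups and O4, C5 carries a furan ring, and C1 stands between them with one hydrogen. O4 bears the cyano group, with C6 joined to O4 and N7 at the far tip.

The whole step as drawn: `C[C:2](C)(/[CH:1]=[CH:5]/c1ccoc1)[O:4][C:6]#[N:7]>>C[C:2](C)=[CH:1][C@@H:5](c1ccoc1)[N:7]=[C:6]=[O:4]`.

The step drawn here, read from left to right, is a [3,3]-sigmatropic rearrangement of an allylic cyanate or thiocyanate to an isocyanate or isothiocyanate.

Reading the two sides against each other: N7-C5 forms and O4-C2 breaks, while C1-C5 drops to a single bond, C6-N7 drops to a double bond, C2-C1 rises to a double bond and C6-O4 rises to a double bond. Counting O4, C6, N7, C5, C1 and C2, the reacting atoms form a ring of six atoms at the transition state.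

The forecaster reasoned that going from the cyanate to the isocyanate should release plenty of energy, so the transition state should come early. It expected the two methyl groups on C2 to stabilize partial positive character there. The furan ring on C5 should take up the character developing at the other terminus. The forecaster argued that N7 would be a poor nucleophile toward C5, so O4-C2 should change first and N7-C5 should lag. It reasoned that separated fragments would be unstable, so the path should run in a single stage with no intermediate. The forecaster expected the substituted centre and the furan ring to bring the barrier down, since they should stabilize a polarized transition state.

Now the path itself. Following it from the reactant end, the level is B3LYP-D3(BJ)/def2-SVP in the gas phase, the energies are given in electronic energy and a barrier is counted from the minimum at the reactant end of the path, unless something else is named. The charges are IAO charges and the bond orders are of Wiberg's kind, in the IAO basis.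

Look at O4-C2 and N7-C5 here: once 26% of the stretch of the path in which the bonds change lies behind, the electronic energy at B3LYP-D3(BJ)/def2-SVP in the gas phase has come to 8.4 kcal/mol above the minimum at the reactant end of the path; N7-C5 measures 2.72 Å (bond order 0.08), O4-C2 measures 2.05 Å (0.31).

Where does the transition state lie? The transition state lies at 35% of the stretch of the path in which the bonds change.

The blind forecast that the transition state would be early does not hold: at the transition state the two forming and breaking bonds stand, on average, at 42% of their change in bond order; under 40% counts as early and over 60% as late, so it is central; the per cent of the stretch measures something else, the place on the way.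

Now the height of that saddle point: the calculation finds a 14.7 kcal/mol barrier in electronic energy above the minimum at the reactant end of the path at ωB97M-V/def2-TZVP//B3LYP-D3(BJ)/def2-SVP in the gas phase. Beside it stands an 8.7 kcal/mol barrier in electronic energy above the minimum at the reactant end of the path at B3LYP-D3(BJ)/def2-SVP in the gas phase.

The blind forecast of 20.0 kcal/mol for the barrier in electronic energy above the minimum at the reactant end of the path at B3LYP-D3(BJ)/def2-SVP in the gas phase proved 11.3 kcal/mol too high.

Do the two bonds change together or one after the other? The blind forecast that O4-C2 would change before N7-C5 along the path holds: along the path N7-C5 lags behind O4-C2. Taking each bond on its own, O4-C2 reaches half of its change at 20% of the stretch of the path in which the bonds change, and N7-C5 reaches half of its change at 74% of that stretch.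

How many stages does the change take? The blind forecast that the path would run in one stage holds: along the path the bonds change in one stage.

N7-C5 and O4-C2 again, at the next point I keep: once 98% of the stretch of the path in which the bonds change lies behind, the electronic energy at B3LYP-D3(BJ)/def2-SVP in the gas phase has come to 10.8 kcal/mol below the minimum at the reactant end of the path; N7-C5 measures 1.55 Å (bond order 0.85), O4-C2 measures 2.85 Å (0.01).

The point at 98% of that stretch is not the path's end: its energy stands 10.8 kcal/mol above the minimum at the product end of the path.

The calculation gives a reaction energy that comes to -21.6 kcal/mol in electronic energy between the minima at the two ends of the path at B3LYP-D3(BJ)/def2-SVP in the gas phase.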